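In `C1C[C:9](=[O+:4][O-:3])C1.N#CCC[NH2:5]>>N#CCC[NH:5][C:9]1([O:4][OH:3])CCC1`, the bonds C9-N5 and O3-H5 have to be made and the bond N5-H5 has to be broken. As drawn, from left to right, this step is an addition of an N-H bond across a carbonyl oxide. One reactant is a carbonyl oxide built on a four-membered carbon ring. C9, the ring atom of the oxide, carries two ring methylene groups and a double bond to O4. O4 bears a formal positive charge and is singly bonded to the terminal O3, which bears a formal negative charge. The other reactant is an amine, `N#CCC[NH2:5]`: N5 carries two hydrogens, one of them H5, and a chain of two methylene groups that ends in a cyano group. On the product side stands one molecule with no formal charges, `N#CCC[NH:5][C:9]1([O:4][OH:3])CCC1`. N5 is joined to C9 in it, and H5 has passed from N5 to the terminal oxygen O3, where it completes a hydroperoxy group. C9-O4 drops to a single bond, and the formal charges on O4 and O3 are gone. C9 carries four single bonds: to N5, to O4 and to its two ring neighbours. N5 carries C9, the chain and one hydrogen. The two levels differ in how the energy is computed, not in the structures: the geometries are those of B3LYP-D3(BJ)/def2-SVP; by reaction energy is meant the difference between the separate, relaxed molecules of the two sides; electronic energies in the gas phase are used throughout. This step's reaction energy reads -51.3 kcal/mol at M06-2X/def2-TZVP and -50.0 kcal/mol at ωB97M-V/def2-TZVP; that is a shift of +1.3 kcal/mol. Over 41 counted steps of this class, the same change of level shifts the reaction energy by +0.9 kcal/mol in the median, by +0.4 kcal/mol to +1.6 kcal/mol in eight of ten; among those counted, this step lies inside that span. On a further step of the class, the class's rule gives that step's reaction energy at ωB97M-V/def2-TZVP as the one at M06-2X/def2-TZVP plus 0.9 kcal/mol, allowing 0.7 kcal/mol, as far as that span reaches from the median; that margin is on the change of level alone; 0.7 kcal/mol of margin on a median of 0.9 kcal/mol is more than half: what carries to a further step is the direction of the shift more than its size. On this step: -51.3 kcal/mol plus 0.9 kcal/mol gives -50.4 kcal/mol, against -50.0 kcal/mol at ωB97M-V/def2-TZVP; the difference, 0.4 kcal/mol, is inside the margin; taken over unchanged, the value at M06-2X/def2-TZVP would lie 1.3 kcal/mol from the one at ωB97M-V/def2-TZVP.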